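Let us start with what is drawn. The reactant is `[H]/N=C(NC[CH2:1][OH:6])/[N:4]=[N:8]/[H]`, and the product is `[H]/N=C(\NC[CH:1]=[O:6])[NH:4][NH2:8]`. C1 is the carbinol carbon at the end of the chain: it carries H1 and the hydroxyl oxygen O6, which in turn carries H6. On its other side C1 is joined to a methylene group, and that methylene hangs on an amine nitrogen of the amidine carbon. The same amidine carbon bears N4, and N4 is doubly bonded to N8, the terminal nitrogen with its own hydrogen. So alcohol and azo group sit in one molecule, linked through the amidine carbon.

Now the bonds. C1-H1 breaks and N4-H1 forms. O6-H6 breaks and N8-H6 forms. C1-O6 rises to a double bond, and N4-N8 drops to a single bond. The six atoms C1, H1, N4, N8, H6 and O6 close a ring at the transition state.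

What would one say from the structures alone? The forecaster reasoned that the two hydrogens differ in character. It thought that H6 on oxygen would move as a proton onto the terminal nitrogen, and it thought that H1 would move like a hydride onto the nitrogen next to the amidine carbon. The forecaster argued that proton motion to nitrogen should be cheap and should begin first, so O6-H6 was expected to change before N4-H1. It expected no intermediate on the way, only one stage. The forecaster judged that reducing the azo group should roughly pay for oxidizing the alcohol, so the transition state should sit in the middle of the path. On the height, the forecaster reasoned that cleaving a bond from carbon to hydrogen while building a carbonyl should be costly, and it expected the six-membered ring to ease that somewhat.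

Before we walk the path we fix our conventions: energies are given in electronic energy at B3LYP-D3(BJ)/def2-SVP in the gas phase, unless something else is named, and a barrier is counted from the minimum at the reactant end of the path. Also, the bond orders are of Wiberg's kind, in the IAO basis.

We go straight to the top of the path and look at where the two hydrogens stand between their partners. 40% into the stretch of the path in which the bonds change, the electronic energy at B3LYP-D3(BJ)/def2-SVP in the gas phase stands at 30.7 kcal/mol above the minimum at the reactant end of the path; N4-H1 is 1.40 Å long (bond order 0.37), N8-H6 is 1.20 Å long (0.54), C1-H1 is 1.27 Å long (0.54), O6-H6 is 1.28 Å long (0.36). For the location, the transition state comes at 40% of the stretch of the path in which the bonds change. On the position: the blind forecast that the transition state would be central holds: judged by how far the bond changes have come, the transition state is central.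

How do the two transfers relate to each other? For the two new bonds to nitrogen, the calculation finds that along the path N8-H6 and N4-H1 change together. On the sequence: the blind forecast that O6-H6 would change before N4-H1 along the path has the numbers leaning for it: the bond orders at the transition state put O6-H6 ahead, though its lead is not wide enough on every measure for a firm call. On the shape of the path: the forecast that the path would run in one stage holds: along the path the bonds change in one stage.

Next we walk on to the product end and look at the same four distances again, now with both hydrogens on the nitrogen side of the ring. 100% into the stretch of the path in which the bonds change, the electronic energy at B3LYP-D3(BJ)/def2-SVP in the gas phase stands at 3.1 kcal/mol above the minimum at the reactant end of the path; N4-H1 is 1.02 Å long (bond order 0.87), N8-H6 is 1.03 Å long (0.86), C1-H1 is 2.06 Å long (0.03), O6-H6 is 1.84 Å long (0.06).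

What remains is the height of the climb. For this step the calculation gives a barrier in electronic energy above the minimum at the reactant end of the path at B3LYP-D3(BJ)/def2-SVP in the gas phase that comes to 30.7 kcal/mol. On the same geometries, the second method gives a barrier in electronic energy above the minimum at the reactant end of the path at ωB97M-V/def2-TZVP//B3LYP-D3(BJ)/def2-SVP in the gas phase that comes to 38.5 kcal/mol. On the height: the blind forecast of 35.0 kcal/mol for the barrier in electronic energy above the minimum at the reactant end of the path at B3LYP-D3(BJ)/def2-SVP in the gas phase lies 4.3 kcal/mol over the calculated value.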